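`C[C@H:8]1[CH2:9][C:6](C(F)F)=[N:2]1>>C/[CH:8]=[N:2]\[C:6](C(F)F)=[CH2:9]`

`C[C@@H:8]1[CH2:9][C:6](CC#N)=[N:2]1>>C/[CH:8]=[N:2]\[C:6](CC#N)=[CH2:9]`

One class holds both reactions shown: taken from left to right as drawn, either one is a four-electron ring opening of a 1-azetine.

One change between the two: the group on C6, difluoromethyl in the difluoromethyl member, cyanomethyl in the cyanomethyl member. Left-hand side of each reaction: a four-membered ring with one double bond in it. Right-hand side: an open chain with two double bonds. The bond changes are the same in both members, noted once here. C9-C8 breaks, and that opens the ring. C6-N2 drops to a single bond. N2-C8 rises to a double bond. C9-C6 rises to a double bond as well, which leaves C9 as a methylene end. Where the varied group sits: on C6, an atom whose bonds change, on both sides. On the left C6 is a ring atom bonded to N2 and C9; on the right it is the chain atom between N2 and C9. The group's carbon is one bond from C6 and two bonds from C9, an end of the broken bond.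

Only the kind of energy changes; level and medium stay B3LYP-D3(BJ)/def2-SVP and the gas phase; right-hand side less left-hand side, taken between the reactant and the product, each at its lowest located minimum: that is either member's reaction energy; reactants and products keep the structures optimised at B3LYP-D3(BJ)/def2-SVP, where their harmonic frequencies are computed as well; lower means further towards the negative; at 1.0 kcal/mol or less apart, two reaction energies are too close to call; the conditions behind a free energy are an ideal gas at 1 atm for each molecule, and 298.15 K. In electronic energy, -7.0 kcal/mol is computed as the reaction energy of the difluoromethyl member, -5.9 kcal/mol as that of the cyanomethyl member: the difluoromethyl member is lower in reaction energy by 1.1 kcal/mol. For the reaction energy in free energy the calculation returns -8.9 kcal/mol for the difluoromethyl member and -7.3 kcal/mol for the cyanomethyl member, so that the difluoromethyl member lies 1.6 kcal/mol lower. The difference, the cyanomethyl member's reaction energy less the difluoromethyl member's, is itself a reaction energy: that of a formal exchange, the cyanomethyl member's reaction run forwards and the difluoromethyl member's run backwards. As the kind of energy changes, the difluoromethyl member's reaction energy shifts by -1.9 kcal/mol, the cyanomethyl member's by -1.4 kcal/mol; that takes the difference from +1.1 kcal/mol to +1.6 kcal/mol: a change of 0.5 kcal/mol. For this class the count runs over 313 pairs, which draw on 264 reactions: by size, reaction energies shift by 1.5 kcal/mol in the median and differences change by 0.4 kcal/mol; eight in ten differences change by no more than 1.0 kcal/mol; of 232 pairs with a lower member in electronic energy, that member is still the lower in free energy in 198, the other one in none, and the call is too close in 34; this pair is part of that count. On a further pair from this class, carry the difference in electronic energy over unchanged; eight times out of ten the difference in free energy lies within 1.0 kcal/mol of that; the lower member stays the lower in 198 of 232 pairs that can be ranked; the 0.4 kcal/mol of a difference compares with 1.5 kcal/mol for a reaction energy on its own: at least double; whether the harmonic treatment is right in itself, these counts do not say. The rule, applied to this pair, misses by 0.5 kcal/mol, within the 1.0 kcal/mol allowed; and the difluoromethyl member keeps the lower reaction energy from electronic energy to free energy.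

How often such an estimate holds was counted on some computed cases of the class; for further cases it may hold less often.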